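Read the drawn reactant `N[C@H:8]1[CH:3]=[C:1](O)[C@@H:9]1O` before anything else. It is a four-membered carbon ring made of C8, C3, C1 and C9. C8 carries an amino group and one hydrogen. C3 carries only a hydrogen and is double-bonded to C1, which bears a hydroxyl group. C9 carries a second hydroxyl group and a hydrogen, and it closes the ring back to C8. Every ring carbon but C3 therefore has a heteroatom on it.

The product `N/[CH:8]=[CH:3]\[C:1](O)=[CH:9]/O` is an open chain of the same four carbons. Between the two drawings C9-C8 breaks. C1-C9 rises to a double bond, C1-C3 drops to a single bond, and C3-C8 rises to a double bond. The four reacting atoms are the ring itself, so nothing outside the ring has to be made or broken. The amino group sits on one terminus of the new chain and the hydroxyl-bearing C9 is the other.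

What would one expect from these drawings alone? The forecaster reasoned that the two saturated carbons twist in the same sense as the ring opens. It inferred from the product's double-bond geometry that the amino group turns outward and the hydroxyl group on the other saturated carbon turns inward, but it was mistaken about the amino group, which is drawn cis to C1 and so turns inward too. On that mistaken reading, the forecaster thought an outward amino lone pair should mix with the breaking bond and bring the barrier well below that of an unsubstituted ring. The inward hydroxyl group was expected to give back part of that advantage. The forecaster also expected a fairly early saddle point, so the breaking bond should be stretched there but not gone.

Now to the saddle point itself, and how open the ring is there. The calculation gives C9-C8 at 2.28 Å at the transition state. On that distance: the forecast of 2.10 Å for C9-C8 is 0.18 Å shorter than the calculated value. For everything that follows on bonding, bond orders are Wiberg bond orders in the IAO basis and charges are IAO charges, at B3LYP-D3(BJ)/def2-SVP on the data set's geometries. The calculation puts a C9-C8 bond order of 0.48 at the transition state, and C9-C8 stands at 53% of its change in bond order. The other three ring bonds are worth a look in the same picture. The calculation gives a C1-C9 bond order of 1.24, a C1-C3 bond order of 1.52 and a C3-C8 bond order of 1.27. Does charge pile up on either carbon of the breaking bond? The calculation finds -0.05 e on C9 and 0.02 e on C8. On where this geometry stands between the two sides: the saddle point is central.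

That leaves the energies, and a word on bookkeeping: barriers are counted from the reactant as the data set optimised it on its own; unless something else is named they are given in electronic energy, in the gas phase, at B3LYP-D3/TZVP. Bond orders and charges are ours, at B3LYP-D3(BJ)/def2-SVP on the geometries of the RGD1 data set; the energies are that set's own, at B3LYP-D3/TZVP; the set assigned the saddle point to this reaction with a trained classifier, and it reports no path followed from it at a DFT level. The data set lists this step in the opposite direction: the side told here as the reactant is the one that it lists as the product, and the barrier told here is counted from the data set's own energies of the saddle point and of that side. For the ring opening the calculation gives a barrier of 45.5 kcal/mol in electronic energy at B3LYP-D3/TZVP in the gas phase (above the reactant as the data set optimised it on its own). On the height of that climb: the blind forecast of 26.0 kcal/mol for the barrier in electronic energy at B3LYP-D3/TZVP in the gas phase (above the reactant as the data set optimised it on its own) lies 19.5 kcal/mol under the calculated value. Comparing the ring with the open chain, the calculation gives a reaction energy in electronic energy at B3LYP-D3/TZVP in the gas phase (between the molecules of the two sides, each as the data set optimised it on its own) that comes to -15.6 kcal/mol. For closing the chain back to the ring the calculation gives a 61.2 kcal/mol reverse barrier in electronic energy at B3LYP-D3/TZVP in the gas phase (above the product as the data set optimised it on its own).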